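Notes to self on one saddle point and the several barriers it carries. Start with the drawing: `C/[N:1]=[C:9](\C)[CH-:6][N+:5]#[C:4]c1cc(F)cc(F)c1>>C[n:1]1[c:9](C)[cH:6][n:5][c:4]1-c1cc(F)cc(F)c1`. N1 carries a methyl group and is double-bonded to C9, which carries a second methyl group. C9 is joined to C6, a carbon with one hydrogen and the formal negative charge. C6 is bonded to N5, which holds the formal positive charge and a triple bond to C4. C4 bears a phenyl ring with two fluorine atoms, so the open chain has N1 at one end and C4 at the other.

The step drawn here, read from left to right, is a ring closure of a C-imidoyl nitrile ylide to an imidazole.

C4-N1 is the new bond, and it closes the ring. The product as drawn has a ring of five atoms. Written with alternating bonds in that ring, C9-N1 drops to a single bond, C6-C9 rises to a double bond, and C4-N5 goes from a triple to a double bond.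

How high is the saddle point on the way to that ring? Which number counts as the barrier once the kind of energy changes, and how far does each change move it?

For all that comes next, the level is ωB97M-V/def2-TZVP//B3LYP-D3(BJ)/def2-SVP in the gas phase and the energies are given in electronic energy, unless something else is named; a barrier is counted from the reactant at its lowest located minimum. The ring closure faces a 2.2 kcal/mol barrier in electronic energy above the reactant at its lowest located minimum at ωB97M-V/def2-TZVP//B3LYP-D3(BJ)/def2-SVP in the gas phase. Zero-point energy comes next, and the step carries a 1.9 kcal/mol barrier in electronic energy with zero-point energy above the reactant at its lowest located minimum at ωB97M-V/def2-TZVP//B3LYP-D3(BJ)/def2-SVP in the gas phase. Going from electronic energy to electronic energy with zero-point energy at B3LYP-D3(BJ)/def2-SVP in the gas phase moves the barrier, counted from the reactant at its lowest located minimum, by 0.3 kcal/mol, which counts as about the same.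

The enthalpy of activation is the difference in enthalpy between the transition state and the reactant: the electronic energy with zero-point energy and the thermal energy of vibration, rotation and translation, plus the pressure-volume term. For this step the calculation arrives at a 1.5 kcal/mol barrier in enthalpy above the reactant at its lowest located minimum at ωB97M-V/def2-TZVP//B3LYP-D3(BJ)/def2-SVP in the gas phase. Going from electronic energy to enthalpy at B3LYP-D3(BJ)/def2-SVP in the gas phase moves the barrier, counted from the reactant at its lowest located minimum, by 0.7 kcal/mol, which counts as about the same.

On to free energy, where the ring closure has a 2.5 kcal/mol barrier in free energy (harmonic, 1 atm) above the reactant at its lowest located minimum at ωB97M-V/def2-TZVP//B3LYP-D3(BJ)/def2-SVP in the gas phase. Going from electronic energy to free energy (harmonic, 1 atm) at B3LYP-D3(BJ)/def2-SVP in the gas phase moves the barrier, counted from the reactant at its lowest located minimum, by 0.3 kcal/mol, which counts as about the same. With the other standard state, the step shows a 2.5 kcal/mol barrier in free energy (harmonic, 1 M) above the reactant at its lowest located minimum at ωB97M-V/def2-TZVP//B3LYP-D3(BJ)/def2-SVP in the gas phase. The low modes are the next thing to change, and here the closure carries a 2.4 kcal/mol barrier in free energy (low modes after Grimme, 1 atm) above the reactant at its lowest located minimum at ωB97M-V/def2-TZVP//B3LYP-D3(BJ)/def2-SVP in the gas phase. The standard state changes once more, and the step has a 2.4 kcal/mol barrier in free energy (low modes after Grimme, 1 M) above the reactant at its lowest located minimum at ωB97M-V/def2-TZVP//B3LYP-D3(BJ)/def2-SVP in the gas phase.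

Where does the step lead?

The closure has a reaction energy in electronic energy between the minima at the two ends of the path at B3LYP-D3(BJ)/def2-SVP in the gas phase that comes to -61.2 kcal/mol.

The ring closure has a reaction energy in electronic energy between the minima at the two ends of the path at ωB97M-V/def2-TZVP//B3LYP-D3(BJ)/def2-SVP in the gas phase that comes to -67.7 kcal/mol.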